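`C/[N:5]=[C:7](\C)[O:3][c:2]1cccc(-c2ncco2)c1`

Start with the drawn structures. C2 is a carbon of a benzene ring and carries O3. O3 sits on C7, and C7 carries a methyl group and a double bond to N5, which bears a methyl group of its own. The six-membered ring has one further substituent, a five-membered ring with one oxygen and one nitrogen in it, and that substituent stands meta to the carbon holding the oxygen.

Written out, the step is `C/[N:5]=[C:7](\C)[O:3][c:2]1cccc(-c2ncco2)c1>>C[N:5]([C:7](C)=[O:3])[c:2]1cccc(-c2ncco2)c1`. As drawn, from left to right, this step is a Chapman rearrangement. Reading across the arrow, C2-O3 breaks and C2-N5 forms, so the benzene ring moves from O3 to N5. O3-C7 rises to a double bond and C7-N5 drops to a single bond in the same step. N5 ends up with three carbon neighbours: the methyl group, the ring and C7.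

Note to self: one saddle point can carry several barrier numbers, all correct, and each needs its label. How high is this saddle point? From which starting point is it counted? How far does the number move when the geometries stay and the level changes? And how far when a continuum solvent comes in?

Convention first: unless something else is named, an energy here is an electronic energy at ωB97M-V/def2-TZVP on geometries from B3LYP-D3(BJ)/def2-SVP in the gas phase, and a barrier is counted from the reactant at its lowest located minimum. For this step the calculation gives a barrier in electronic energy above the reactant at its lowest located minimum at ωB97M-V/def2-TZVP//B3LYP-D3(BJ)/def2-SVP in the gas phase that comes to 40.7 kcal/mol.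

There is a second zero to keep apart in these notes. Counting from it, the computed path shows a barrier in electronic energy above the minimum at the reactant end of the path at ωB97M-V/def2-TZVP//B3LYP-D3(BJ)/def2-SVP in the gas phase that comes to 40.7 kcal/mol.

Now the level, with the geometries held still. Keeping the structures of the saddle point and of the minima on both sides as B3LYP-D3(BJ)/def2-SVP gave them, the barrier in electronic energy above the reactant at its lowest located minimum in the gas phase is 40.4 kcal/mol at B3LYP-D3(BJ)/def2-SVP, 40.7 kcal/mol at B3LYP-D3(BJ)/6-31G(d), 40.6 kcal/mol at ωB97X-D/6-311+G(d,p), 40.9 kcal/mol at ωB97X-D/def2-TZVP and 40.7 kcal/mol at ωB97M-V/def2-TZVP.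

Each of the other levels can be set against the one that made the geometries. Taking them in turn, set against B3LYP-D3(BJ)/def2-SVP, B3LYP-D3(BJ)/6-31G(d)//B3LYP-D3(BJ)/def2-SVP moves the barrier, counted from the reactant at its lowest located minimum, by 0.3 kcal/mol, which counts as about the same, both in electronic energy in the gas phase. Next, set against B3LYP-D3(BJ)/def2-SVP, ωB97X-D/6-311+G(d,p)//B3LYP-D3(BJ)/def2-SVP moves the barrier, counted from the reactant at its lowest located minimum, by 0.2 kcal/mol, which counts as about the same, both in electronic energy in the gas phase. Then, set against B3LYP-D3(BJ)/def2-SVP, ωB97X-D/def2-TZVP//B3LYP-D3(BJ)/def2-SVP moves the barrier, counted from the reactant at its lowest located minimum, by 0.5 kcal/mol, which counts as about the same, both in electronic energy in the gas phase.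

The continuum models come at the end of the list, two for each of two solvents. Going from the gas phase to a conductor-like polarizable continuum model of toluene at B3LYP-D3(BJ)/def2-SVP, in electronic energy, lowers the barrier, counted from the reactant at its lowest located minimum, by 1.6 kcal/mol, and going from the gas phase to the SMD (solvation model based on density) continuum model of toluene at B3LYP-D3(BJ)/def2-SVP, in electronic energy, lowers the barrier, counted from the reactant at its lowest located minimum, by 2.0 kcal/mol. The second solvent takes the same two models. Going from the gas phase to a conductor-like polarizable continuum model of acetonitrile at B3LYP-D3(BJ)/def2-SVP, in electronic energy, lowers the barrier, counted from the reactant at its lowest located minimum, by 3.0 kcal/mol, and going from the gas phase to the SMD (solvation model based on density) continuum model of acetonitrile at B3LYP-D3(BJ)/def2-SVP, in electronic energy, lowers the barrier, counted from the reactant at its lowest located minimum, by 3.5 kcal/mol.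

Where does the step lead? The step has a -17.6 kcal/mol reaction energy in electronic energy between the minima at the two ends of the path at ωB97M-V/def2-TZVP//B3LYP-D3(BJ)/def2-SVP in the gas phase. The path has a -18.9 kcal/mol reaction energy in electronic energy between the minima at the two ends of the path at B3LYP-D3(BJ)/def2-SVP in the gas phase.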